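Look at the board with me, because this drawing is the whole of today's case: `C[C@@H:1]1[O:2][C:8](=O)[CH2:4][CH:5]=[C:6]1c1ccc(Cl)cc1>>C/[CH:1]=[C:6](/c1ccc(Cl)cc1)[CH:5]=[CH2:4].O=[C:8]=[O:2]`. The forecaster thought at once of a single cyclic shift of electrons through the ring, with no ionic intermediate needed. The step drawn here, read from left to right, is a retro-hetero-Diels-Alder loss of carbon dioxide from a 3,6-dihydro-2-pyranone to a diene.

What do you see on the left? You see a six-membered ring made of C1, O2, C8, C4, C5 and C6. A methyl group sits on C1, the chlorophenyl ring sits on C6, C8 carries the carbonyl oxygen, and C5 and C6 share a double bond. On the right stand a diene and carbon dioxide. Which bonds must go? C4-C8 and C1-O2 break. C5-C6 drops to a single bond, while C4-C5, C6-C1 and O2-C8 each rise to a double bond.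

What would somebody make of this with only the structures to go on? The forecaster reasoned that C1-O2 was the more polar and weaker of the two breaking bonds. It expected partial positive character at C1 to be stabilized by the allylic, aryl-conjugated fragment. It reasoned that C4 was a plain methylene and that the carbon-carbon bond was less polarizable. C1-O2 should therefore be the longer of the two at the transition state, with both bonds clearly stretched. That would put the transition state in the middle of the coordinate, near neither end.

And the height of the barrier? The forecaster reasoned that forming the very stable carbon dioxide and the conjugated aryl diene would reduce the cost of the split. The release of a second molecule should trim the free energy barrier a little further. The forecaster judged that the barrier would come from balancing these gains against the loss of two bonds.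

Now the calculation, with one convention to keep in mind: barriers are counted from the reactant at its lowest located minimum; unless something else is named they are given in free energy (harmonic, 1 atm), in the gas phase, at B3LYP-D3(BJ)/def2-TZVP//B3LYP-D3(BJ)/def2-SVP. Start with the two ends of the step, where the calculation has a reaction energy in free energy (harmonic, 1 atm) between the separate, relaxed molecules of the two sides at B3LYP-D3(BJ)/def2-TZVP//B3LYP-D3(BJ)/def2-SVP in the gas phase that comes to -15.8 kcal/mol. What about the climb between them? The barrier in free energy (harmonic, 1 atm) above the reactant at its lowest located minimum in the gas phase, always with the saddle point and the minima on both sides as optimised at B3LYP-D3(BJ)/def2-SVP, comes to 42.0 kcal/mol at B3LYP-D3(BJ)/def2-SVP, 41.1 kcal/mol at B3LYP-D3(BJ)/6-31G(d), 47.8 kcal/mol at M06-2X/6-311+G(d,p), 44.9 kcal/mol at PBE0-D3(BJ)/def2-TZVP and 39.0 kcal/mol at B3LYP-D3(BJ)/def2-TZVP. The blind forecast of 42.0 kcal/mol for the barrier in free energy (harmonic, 1 atm) above the reactant at its lowest located minimum at B3LYP-D3(BJ)/def2-TZVP//B3LYP-D3(BJ)/def2-SVP in the gas phase came out 3.0 kcal/mol too high.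

Does a surrounding continuum change that picture? Going from the gas phase to a conductor-like polarizable continuum model of acetonitrile at B3LYP-D3(BJ)/def2-SVP, in electronic energy, lowers the barrier, counted from the reactant at its lowest located minimum, by 1.8 kcal/mol. Going from the gas phase to a conductor-like polarizable continuum model of toluene at B3LYP-D3(BJ)/def2-SVP, in electronic energy, moves the barrier, counted from the reactant at its lowest located minimum, by 0.9 kcal/mol, which counts as about the same.

Now turn to the geometry. What lies between the two ends? The path has a single stage. Take the carbon-carbon bond that breaks. The path opens with C4-C8 measuring 1.52 Å at the reactant end of the path and reaches C4-C8 measuring 1.81 Å at the transition state. The forecast of 2.05 Å for C4-C8 came out 0.24 Å too long.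

Now take the carbon-oxygen bond that breaks. Here the path opens with C1-O2 measuring 1.44 Å at the reactant end of the path and reaches C1-O2 measuring 2.21 Å at the transition state. The forecast of 2.20 Å for C1-O2 came out 0.01 Å too short, which counts as a hit.

Distances are one ruler, and here is the second: by bond order is meant the Wiberg bond order in the IAO basis, by charge the IAO charge, at B3LYP-D3(BJ)/def2-SVP. What do the bonds of the new diene look like at the saddle point? The calculation has a C4-C5 bond order of 1.32 at the transition state, a C6-C1 bond order of 1.40 and a C5-C6 bond order of 1.40. And the bond that ends up in carbon dioxide? There you find an O2-C8 bond order of 1.53.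

You can follow the charges on that same unit too. O2 carries -0.34 e on O2 at the reactant end of the path and then -0.45 e on O2 at the transition state. The carbonyl carbon carries 0.52 e on C8 at the reactant end of the path and then 0.54 e on C8 at the transition state.

How far have the two breaking bonds come? The bond order of C4-C8 at the transition state, 0.58, is larger than that of C1-O2, 0.25. C4-C8 has made 40% of its change in bond order at the transition state, and C1-O2 has made 73% of its change in bond order. On average the two breaking bonds stand at 56% of their change in bond order. On the position of the saddle point along the path, the blind forecast that the transition state would be central holds: the saddle point is central.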